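The bonds to be made in `CC[C:4](C)=[C:1]=O.C1[CH:2]=[CH:9]1>>CC[C@@:4]1(C)[C:1](=O)[C@@H:2]2C[C@H:9]12` are C4-C9 and C1-C2, and nothing has to be broken outright: C4-C1 drops to a single bond and C2-C9 drops to a single bond. Consider the reactants in turn. The ketene `CC[C:4](C)=[C:1]=O` has C1 as its central carbon, doubly bonded both to C4 and to the oxygen, and C4 carries one methyl group and one ethyl group. The other reactant, the cyclopropene `[CH:9]1=[CH:2]C1`, is a three-membered ring in which C2 and C9 are the two doubly bonded carbons, each with one hydrogen, and the third ring atom is a methylene carbon.

Now pair the atoms. C1 attaches to C2, and C4 attaches to C9. Each carbon of the C2-C9 double bond acquires a partner from the C4-C1 double bond. Walking around the new connections, C4 is joined to C1, C1 to C2, C2 to C9 and C9 to C4, and a four-membered ring closes. The methylene carbon keeps its links to C2 and C9. The three-membered ring remains and shares the C2-C9 bond with the new ring. The oxygen stays doubly bonded to C1, which is now a ring ketone carbon with three neighbours. C4 goes from three neighbours to four: the methyl group, the ethyl group, C1 and C9. No hydrogen moves. The product `CC[C@@]1(C)C(=O)[C@@H]2C[C@@H]21` is a bicyclic ketone, a four-membered ring fused to a three-membered ring. How high is the saddle point that joins these two sides?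

Energies are electronic, at B3LYP-D3(BJ)/def2-SVP; the barrier is counted from the complex of the two partners; each number in a solvent rests on single points at the gas-phase geometries and is set against the gas phase; 0.5 kcal/mol or less counts as about the same. The calculation finds a barrier of 17.7 kcal/mol in the gas phase. In the conductor-like model acetonitrile lowers the barrier by 2.8 kcal/mol and toluene lowers it by 1.4 kcal/mol. In SMD acetonitrile lowers the barrier by 2.8 kcal/mol and toluene lowers it by 1.3 kcal/mol. Which of the two continuum models is used, the conductor-like one or SMD, moves the barrier by no more than 0.5 kcal/mol for either solvent. Charges are IAO charges. The labelled atoms are C1 and C4, the two ketene carbons, and C2 and C9, the two doubly bonded ring carbons of the cyclopropene; at them C4-C9 and C1-C2 form, and C4-C1 and C2-C9 each drop to a single bond. At the transition state the labelled atoms bear 0.29 e less charge, signs aside, than at the reactant end of the path. Take 100 steps computed alike whose labelled atoms bear over 0.10 e less charge, signs aside, at the transition state: acetonitrile in the conductor-like model lowers the barrier in 31 of them, leaves it about the same in 37 and raises it in 32; this step is among the 31 with the lower barrier; in SMD acetonitrile lowers this step's barrier.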